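What can be read off the structures before any number is asked for? The reactant `CC(=O)CC=C(N)N` carries a methyl ketone at one end and an alkene with two amino groups on one carbon at the other, joined by a single methylene group. With labels it is `N[C:6](N)=[CH:7]C[C:2](=O)[CH3:5]`: C2 is the carbonyl carbon, C5 its methyl group, C7 the alkene carbon next to the methylene group, and C6 the alkene carbon that bears both amino groups. The product `N[C:6](N)([C@H:7]1C[C:2]1=O)[CH3:5]` holds a three-membered ring that contains the carbonyl carbon. To get there, C2-C7 forms, C5-C6 forms and C5-C2 breaks. The methyl group moves from the carbonyl carbon to the diamino carbon.

What would one make of this from the drawings alone? The forecaster reasoned that C7 would attack the carbonyl carbon readily, pushed by the two amino groups. It reasoned that only then would the oxygen push the methyl group out. The forecaster therefore pictured a path in two stages under one transition state, attack and then methyl shift. For the methyl transfer the forecaster assumed that the leaving and the landing of C5 would go in step with each other. The forecaster judged the product costly and the migration unfavourable, so it expected a late transition state. It thought the barrier should exceed that of an ordinary ring closure.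

Before any bond is followed, two conventions have to be fixed. On the bonds, bond orders are Wiberg bond orders in the IAO basis. On the energies, unless something else is named, an energy here is an electronic energy at B3LYP-D3(BJ)/def2-SVP in the gas phase, and a barrier is counted from the minimum at the reactant end of the path.

The next thing to know is where the atoms stand in the middle of the bond changes, with an eye on the ring bond and on the two bonds of the methyl group. 50% into the stretch of the path in which the bonds change, the electronic energy at B3LYP-D3(BJ)/def2-SVP in the gas phase stands at 76.6 kcal/mol above the minimum at the reactant end of the path; C5-C6 is 2.45 Å long (bond order 0.09), C2-C7 is 1.57 Å long (0.74), C5-C2 is 1.97 Å long (0.63).

Which of the two new bonds sets the sequence? In the calculation, along the path C2-C7 changes before C5-C6. The same question can be put for the ring bond and the bond that the methyl group gives up: along the path C2-C7 changes before C5-C2.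

Where along this stretch is the top? The optimised saddle point, in which the reacting atoms form a ring of four atoms, answers that: the transition state comes at 65% of the stretch of the path in which the bonds change. Position of the saddle point: the blind forecast that the transition state would be late holds: judged by how far the bond changes have come, the transition state is late.

How high is that top? The path itself shows a barrier in electronic energy above the minimum at the reactant end of the path at B3LYP-D3(BJ)/def2-SVP in the gas phase that comes to 83.8 kcal/mol. A single-point check on the same geometry yields a barrier in electronic energy above the minimum at the reactant end of the path at ωB97M-V/def2-TZVP//B3LYP-D3(BJ)/def2-SVP in the gas phase that comes to 87.4 kcal/mol. As to the height, the blind forecast of 55.0 kcal/mol for the barrier in electronic energy above the minimum at the reactant end of the path at B3LYP-D3(BJ)/def2-SVP in the gas phase was 28.8 kcal/mol too low.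

What remains to look at is the methyl group beyond the top, between the carbon it leaves and the carbon it reaches. 76% into the stretch of the path in which the bonds change, the electronic energy at B3LYP-D3(BJ)/def2-SVP in the gas phase stands at 80.0 kcal/mol above the minimum at the reactant end of the path; C5-C6 is 2.15 Å long (bond order 0.55), C2-C7 is 1.49 Å long (0.90), C5-C2 is 2.29 Å long (0.16).

Two matters are still open, the profile of the path and the pair of methyl bonds. On the profile, the blind forecast that the path would run in two stages does not hold: the path has a single stage. The forecast that the two bonds would change together along the path is one that the numbers lean against: the bond orders put the breaking of C5-C2 ahead of the forming of C5-C6, though not by enough on every measure for a firm call.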